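In `F/[CH:6]=[CH:5]/[CH:8]=[CH2:3]` a fluorine atom sits on C6, one end of the four-carbon chain C6, C5, C8, C3; the other end, C3, is a plain methylene group. In `O=C[CH:1]=[CH2:7]` the aldehyde group sits on C1, and C7 is the methylene end of that double bond. The product `O=C[C@@H:1]1[CH2:3][CH:8]=[CH:5][C@H:6](F)[CH2:7]1` is a ring of six carbons with the aldehyde group on C1 and the fluorine on C6.

Which bonds must change? C3-C1 forms and C6-C7 forms, so the fluorinated carbon is joined to the methylene end of the second molecule. C3-C8, C5-C6 and C1-C7 each drop to a single bond, and C8-C5 rises to a double bond. At the transition state the reacting atoms form a ring of six atoms, in the endo arrangement, with the four-carbon chain s-cis.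

How high is the saddle point, and in which kind of energy is that height counted? A convention comes before any value: the level is ωB97M-V/def2-TZVP//B3LYP-D3(BJ)/def2-SVP in the gas phase and the energies are given in electronic energy, unless something else is named; a barrier is counted from the separated molecules. On that footing the climb comes out as a 17.0 kcal/mol barrier in electronic energy above the separated molecules at ωB97M-V/def2-TZVP//B3LYP-D3(BJ)/def2-SVP in the gas phase.

What happens once the nuclei are allowed to vibrate? Zero-point energy is the vibrational energy that a molecule keeps even in its lowest vibrational state. For this step, going from electronic energy to electronic energy with zero-point energy at B3LYP-D3(BJ)/def2-SVP in the gas phase raises the barrier, counted from the separated molecules, by 2.1 kcal/mol. The result is a 19.1 kcal/mol barrier in electronic energy with zero-point energy above the separated molecules at ωB97M-V/def2-TZVP//B3LYP-D3(BJ)/def2-SVP in the gas phase.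

What does the thermal part do to the enthalpy? According to the frequency calculation, going from electronic energy to enthalpy at B3LYP-D3(BJ)/def2-SVP in the gas phase moves the barrier, counted from the separated molecules, by 1.0 kcal/mol, which counts as about the same. The saddle point then stands at an 18.0 kcal/mol barrier in enthalpy above the separated molecules at ωB97M-V/def2-TZVP//B3LYP-D3(BJ)/def2-SVP in the gas phase.

How does the free energy compare, given that two molecules become one species at the saddle point? Here going from electronic energy to free energy (harmonic, 1 atm) at B3LYP-D3(BJ)/def2-SVP in the gas phase raises the barrier, counted from the separated molecules, by 15.1 kcal/mol. That corresponds to a 32.1 kcal/mol barrier in free energy (harmonic, 1 atm) above the separated molecules at ωB97M-V/def2-TZVP//B3LYP-D3(BJ)/def2-SVP in the gas phase.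

Does the treatment of the low vibrational modes matter? With that treatment, going from electronic energy to free energy (low modes after Grimme, 1 atm) at B3LYP-D3(BJ)/def2-SVP in the gas phase raises the barrier, counted from the separated molecules, by 15.4 kcal/mol. The computed value is a 32.4 kcal/mol barrier in free energy (low modes after Grimme, 1 atm) above the separated molecules at ωB97M-V/def2-TZVP//B3LYP-D3(BJ)/def2-SVP in the gas phase.

What remains is the standard state. With the low modes still treated after Grimme, the calculation finds a 30.5 kcal/mol barrier in free energy (low modes after Grimme, 1 M) above the separated molecules at ωB97M-V/def2-TZVP//B3LYP-D3(BJ)/def2-SVP in the gas phase. Back in the harmonic treatment, going from electronic energy to free energy (harmonic, 1 M) at B3LYP-D3(BJ)/def2-SVP in the gas phase raises the barrier, counted from the separated molecules, by 13.2 kcal/mol. The same saddle point is then quoted as a 30.2 kcal/mol barrier in free energy (harmonic, 1 M) above the separated molecules at ωB97M-V/def2-TZVP//B3LYP-D3(BJ)/def2-SVP in the gas phase.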